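`COC(=O)[C:9]1=[CH:7][C@@H:3]2[C:6](=O)[O:10][C@H:5]1[C:1](C(F)(F)F)=[C:8]2C`

The ester group sits on C9 and the trifluoromethyl group on C1, both right next to C5, while the methyl group sits on C8, right next to C3. C3 and C5 each carry one hydrogen. They are also tied together by a bridge of two atoms: C3 holds the carbonyl carbon C6, C5 holds the oxygen O10, and C6 and O10 are bonded to each other. Below the bridge lies a ring of six carbons with two drawn double bonds, C7-C9 and C8-C1.

The step as drawn is `COC(=O)[C:9]1=[CH:7][C@@H:3]2[C:6](=O)[O:10][C@H:5]1[C:1](C(F)(F)F)=[C:8]2C>>COC(=O)[c:9]1[cH:7][cH:3][c:8](C)[c:1](C(F)(F)F)[cH:5]1.O=[C:6]=[O:10]`.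

The bonds C3-C6 and C5-O10 break. The bridge leaves as `O=C=O`, and the ring that remains is the benzene ring of `COC(=O)c1ccc(C)c(C(F)(F)F)c1`. The step drawn here, read from left to right, is a retro-Diels-Alder loss of carbon dioxide from the bicyclic adduct of a 2-pyrone and an alkyne.

The forecaster reasoned that forming a benzene ring and carbon dioxide should pull the step strongly toward the products. The forecaster expected the barrier to be set by how soon the ring gains that stabilisation, weighed against the cost of stretching two bonds at once. The forecaster judged that the ester, trifluoromethyl and methyl groups should change that barrier only slightly.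

How high is the climb, and where does the step end? Energies are given in electronic energy at ωB97M-V/def2-TZVP//B3LYP-D3(BJ)/def2-SVP in the gas phase, unless something else is named, and a barrier is counted from the reactant at its lowest located minimum. For the climb out of the reactant, the calculation finds a barrier in electronic energy above the reactant at its lowest located minimum at ωB97M-V/def2-TZVP//B3LYP-D3(BJ)/def2-SVP in the gas phase that comes to 19.1 kcal/mol. On that climb, the blind forecast of 27.0 kcal/mol for the barrier in electronic energy above the reactant at its lowest located minimum at ωB97M-V/def2-TZVP//B3LYP-D3(BJ)/def2-SVP in the gas phase was 7.9 kcal/mol too high.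

The same structures can be taken through other levels of theory. On the geometries optimised at B3LYP-D3(BJ)/def2-SVP, the saddle point's and those of the minima on both sides, the barrier in electronic energy above the reactant at its lowest located minimum in the gas phase comes to 14.9 kcal/mol at B3LYP-D3(BJ)/def2-SVP, 14.4 kcal/mol at B3LYP/6-31G(d), 13.0 kcal/mol at B3LYP-D3(BJ)/def2-TZVP, 17.0 kcal/mol at PBE0-D3(BJ)/def2-TZVP and 19.1 kcal/mol at ωB97M-V/def2-TZVP. Each of these can then be set against the level that produced the geometries. Set against B3LYP-D3(BJ)/def2-SVP, B3LYP/6-31G(d)//B3LYP-D3(BJ)/def2-SVP moves the barrier, counted from the reactant at its lowest located minimum, by 0.5 kcal/mol, which counts as about the same, both in electronic energy in the gas phase. Next, set against B3LYP-D3(BJ)/def2-SVP, B3LYP-D3(BJ)/def2-TZVP//B3LYP-D3(BJ)/def2-SVP lowers the barrier, counted from the reactant at its lowest located minimum, by 1.9 kcal/mol, both in electronic energy in the gas phase. Finally, set against B3LYP-D3(BJ)/def2-SVP, PBE0-D3(BJ)/def2-TZVP//B3LYP-D3(BJ)/def2-SVP raises the barrier, counted from the reactant at its lowest located minimum, by 2.1 kcal/mol, both in electronic energy in the gas phase.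

Solvent comes in last. Going from the gas phase to a conductor-like polarizable continuum model of acetonitrile at B3LYP-D3(BJ)/def2-SVP, in electronic energy, moves the barrier, counted from the reactant at its lowest located minimum, by 0.1 kcal/mol, which counts as about the same, and going from the gas phase to the SMD (solvation model based on density) continuum model of acetonitrile at B3LYP-D3(BJ)/def2-SVP, in electronic energy, moves the barrier, counted from the reactant at its lowest located minimum, by 0.1 kcal/mol, which counts as about the same. With the second solvent, going from the gas phase to a conductor-like polarizable continuum model of toluene at B3LYP-D3(BJ)/def2-SVP, in electronic energy, moves the barrier, counted from the reactant at its lowest located minimum, by 0.0 kcal/mol, which counts as about the same, and going from the gas phase to the SMD (solvation model based on density) continuum model of toluene at B3LYP-D3(BJ)/def2-SVP, in electronic energy, moves the barrier, counted from the reactant at its lowest located minimum, by 0.1 kcal/mol, which counts as about the same.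

That leaves the place where the step comes to rest. The step ends in a reaction energy of -46.6 kcal/mol in electronic energy between the minima at the two ends of the path at ωB97M-V/def2-TZVP//B3LYP-D3(BJ)/def2-SVP in the gas phase. The path also shows a reaction energy of -51.9 kcal/mol in electronic energy between the minima at the two ends of the path at B3LYP-D3(BJ)/def2-SVP in the gas phase. The step delivers a reaction energy of -43.1 kcal/mol in electronic energy between the separate, relaxed molecules of the two sides at ωB97M-V/def2-TZVP//B3LYP-D3(BJ)/def2-SVP in the gas phase. The blind forecast of -52.0 kcal/mol for the reaction energy in electronic energy between the separate, relaxed molecules of the two sides at ωB97M-V/def2-TZVP//B3LYP-D3(BJ)/def2-SVP in the gas phase was 8.9 kcal/mol too low.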